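`C1[N:3]([C@@H:9]2[CH2:8][C@H:4]([NH2:1])[C@@H:7]([c:6]3c(F)ccc(F)c3)[O:5][CH2:2]2)Cc2c1cn(n2)S(=O)(NC(c1ccccc1)=O)=O`

The bonds stay the same on both sides of this step. Every atom keeps its neighbours, and the stereocentres at C4, C7 and C9 keep their handedness. Here is my molecule: `C1[N:3]([C@@H:9]2[CH2:8][C@H:4]([NH2:1])[C@@H:7]([c:6]3c(F)ccc(F)c3)[O:5][CH2:2]2)Cc2c1cn(n2)S(=O)(NC(c1ccccc1)=O)=O`

I read the moving part straight off the drawing: C4-C7-O5-C2-C9-C8. That path is the whole ring, with O5 between C7 and C2, and with C2 and C8 as its methylene carbons. The step is a tetrahydropyran ring moving out of its chair. The fused pyrazole and its benzoyl sulfonamide arm hang from N3, and I treat them as passengers. Behind both energies and geometries stands OrbMol v2, a neural network potential. I start by placing the ring's groups. In the chair, N1 on C4 is equatorial, C6 on C7 is equatorial and N3 on C9 is equatorial.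

The forecaster began from the all-carbon parent ring and its climb out of the chair, then judged that swapping a methylene for O5 changed little, since the shorter bonds eased torsional strain while tightening the ring. It reckoned that the substituents added some cost, with the aryl C6 and the amine N1 resisting eclipsing across C4-C7 on the way through. It noted that the large group on N3 had to dodge pseudo-axial crowding, though a twist existed that kept all the groups roughly pseudo-equatorial. Against this it set an attraction: N1 and N3 flank C8, and the twist-boat could bring an amine hydrogen toward the lone pair on N3 or O5, which gas-phase conditions rewarded. It also counted the loss of a weak contact between the amine and the ortho fluorine in the chair. On balance it placed the barrier and the twist-boat about where the parent ring put them, with a small net addition.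

Now I turn to the calculation. The potential was fitted to ωB97M-V with def2-TZVPD. A chair stands at the start and a twist-boat at the end. How far up does the ring go? The scale is gas-phase electronic energy, from the starting minimum. I follow the path and meet a climb of 7.1 kcal/mol to the saddle point. The barrier is that of a single initial conformer. The guess of 10.5 kcal/mol for the barrier proved 3.4 kcal/mol too high. What does the ring itself do along the way? The total pucker of the ring reads 0.56 Å at the saddle, against 0.57 Å in the chair and 0.74 Å in the twist-boat. Next I take the end of the path. The step ends 3.9 kcal/mol above its start. I also write down a return barrier of 3.2 kcal/mol. On end minus start the forecaster offered 5.2 kcal/mol, which is 1.3 kcal/mol too high. That closes my account of this path, and I mark its limits. Other ways out of this chair, and the other chair, were not computed.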